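Which groups sit on the reacting atoms of `O=[C:7]=[C:5](Cl)Cl.[CH:3]#[CH:9]>>O=[C:7]1[C:5](Cl)(Cl)[CH:9]=[CH:3]1`? C5 carries two chlorine atoms and a double bond to C7, C7 carries the oxygen, and C3 and C9, joined by a triple bond, carry one hydrogen each.

The step drawn here, read from left to right, is a [2+2] cycloaddition of a ketene with an alkyne to a cyclobutenone.

Which atoms does each molecule bring? The ketene `O=[C:7]=[C:5](Cl)Cl` brings C5 and C7, and the alkyne `[CH:3]#[CH:9]` brings C3 and C9.

Which ends are alike? C3 and C9 are equivalent as drawn; C5 and C7 are not.

Which bonds change? C5-C9 forms and C7-C3 forms. C5-C7 drops to a single bond, and the triple bond C3-C9 becomes a double bond.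

What does the product hold? The product `O=[C:7]1[C:5](Cl)(Cl)[CH:9]=[CH:3]1` is a four-membered carbon ring, with C7 as its carbonyl carbon and C3 and C9 as its alkene carbons.

All barriers rest on electronic energies from B3LYP-D3(BJ)/def2-SVP; the geometries are those optimised in the gas phase, and a solvent model enters by single-point energies on them; every barrier is taken from the separated molecules.

This step has a barrier of 15.6 kcal/mol in the gas phase and one of 12.4 kcal/mol in a conductor-like polarizable continuum model of acetonitrile: a change of -3.2 kcal/mol.

Across the 80 steps counted in this class, a median shift of -1.7 kcal/mol is found, and a span of -3.2 kcal/mol to -0.4 kcal/mol for eight of ten; this step belongs to those counted and lies at the lower edge of that span.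

For a further step that belongs to this class, the barrier in the conductor-like model of acetonitrile is estimated as the one in the gas phase less 1.7 kcal/mol, the margin being 1.5 kcal/mol (so far does the span reach from its median); that margin is on the change of medium alone; with 1.5 kcal/mol of margin on 1.7 kcal/mol, eight cases of ten share the sign of the shift, while its size runs from -3.2 kcal/mol to -0.4 kcal/mol.

On the present step 15.6 kcal/mol less 1.7 kcal/mol comes out at 13.9 kcal/mol; in the conductor-like model of acetonitrile the calculation finds 12.4 kcal/mol; the gap, 1.5 kcal/mol, lies inside the margin; had nothing been taken off, 3.2 kcal/mol would lie between the two.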